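I have one drawing to work from: `COC[C:1](=[C:2]=[O:8])[C:10](C)=[O:9].C1C[C:3](=[O:7])C1>>COC[C:1]1=[C:10](C)[O:9][C:3]2(CCC2)[O:7][C:2]1=[O:8]`.

The forecaster thought of a four-atom chain meeting a two-atom partner. The forecaster pictured O9, C10, C1 and C2 as the chain, with C3 and O7 as the partner.

As drawn, from left to right, this step is a [4+2] cycloaddition of an alpha-oxoketene with a carbonyl compound to a 1,3-dioxin-4-one. Partner A is `COC[C:1](=[C:2]=[O:8])[C:10](C)=[O:9]`, which bears C1, C2, O8, O9 and C10, and partner B is `[O:7]=[C:3]1CCC1`, which bears C3 and O7.

I read the drawing before going on. Two bonds form: C2-O7 and O9-C3. The new ring has six atoms. The old ring keeps its four. C10-C1 rises to a double bond. O9-C10 drops to a single bond. C1-C2 drops to a single bond. C3-O7 drops to a single bond. That much is fixed.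

The forecaster reasoned that C2 should be the most electrophilic site. The forecaster argued that the acetyl group would withdraw further electron density from it. It thought that O7 would be a decent nucleophile and would attack C2 with a lone pair. The forecaster judged that C3 would become strongly electrophilic only once O7 had committed to C2. So the forecaster expected C2-O7 to be the tighter contact at the transition state, and it expected O9-C3 to be the looser one. The forecaster expected the methoxymethyl group on C1 to add only a mild cost to the climb from the complex of the two partners. The forecaster concluded that the transition state should be early because the geometry would still be far from the closed ring and the step should release much energy.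

Now I turn to the calculation. Its saddle point carries a single imaginary frequency of 140i cm-1.

Now C2-O7. The optimised structure has C2-O7 measuring 1.98 Å at the transition state. The forecast of 1.72 Å for C2-O7 came out 0.26 Å too short.

I go to the other contact. There the structure shows O9-C3 measuring 2.27 Å. The forecast of 2.35 Å for O9-C3 came out 0.08 Å too long, which counts as a hit.

Next, the motion across the saddle point. Of the stretching of the two forming bonds in the imaginary mode, C2-O7 makes up 56%, and of the stretching of the two forming bonds in the imaginary mode, O9-C3 makes up 44%.

I want the end values as well. The closed ring carries C2-O7 measuring 1.38 Å at the product end of the path and O9-C3 measuring 1.42 Å.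

Lengths alone will not do, so I need a scale for the bonds. By bond order is meant the Wiberg bond order in the IAO basis, by charge the IAO charge, at B3LYP-D3(BJ)/def2-SVP. The chain shows a bond order of 1.15 for C10-C1 at the transition state, a bond order of 1.66 for O9-C10 and a bond order of 1.44 for C1-C2. In partner B I find a bond order of 1.69 for C3-O7. The two new contacts carry a bond order of 0.28 for C2-O7 and a bond order of 0.12 for O9-C3.

How far have they come? C2-O7 has covered 28% of the way to its product bond order. O9-C3 has covered 13% of the way to its product bond order. The two forming bonds have made 21% of their change in bond order on average. The blind forecast that the transition state would be early holds: the transition state is early.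

Now the energies. Barriers are counted from the complex of the two partners; unless something else is named they are given in electronic energy, in the gas phase, at ωB97M-V/def2-TZVP//B3LYP-D3(BJ)/def2-SVP.

The frontier orbitals come next. The gap from the HOMO of partner B to the LUMO of partner A at B3LYP-D3(BJ)/def2-SVP, 5.2 eV, is smaller than the gap from the HOMO of partner A to the LUMO of partner B at B3LYP-D3(BJ)/def2-SVP, 6.2 eV.

What does reaching the saddle point cost each partner? Partner A pays an electronic distortion energy of partner A of 15.9 kcal/mol at B3LYP-D3(BJ)/def2-SVP in the gas phase. Partner B pays an electronic distortion energy of partner B of 2.1 kcal/mol at B3LYP-D3(BJ)/def2-SVP in the gas phase. Against those stands an electronic interaction energy of -18.9 kcal/mol between the two distorted partners at the transition state at B3LYP-D3(BJ)/def2-SVP in the gas phase.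

I look at the whole step next. The calculation gives a -22.3 kcal/mol reaction energy in electronic energy between the minima at the two ends of the path at ωB97M-V/def2-TZVP//B3LYP-D3(BJ)/def2-SVP in the gas phase.

One number remains. The climb itself comes to an 11.1 kcal/mol barrier in electronic energy above the complex of the two partners at ωB97M-V/def2-TZVP//B3LYP-D3(BJ)/def2-SVP in the gas phase. The blind forecast of 12.0 kcal/mol for the barrier in electronic energy above the complex of the two partners at ωB97M-V/def2-TZVP//B3LYP-D3(BJ)/def2-SVP in the gas phase came out 0.9 kcal/mol too high, which counts as a hit.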